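`[CH2:1]1[CH2:2][CH2:6][CH2:4][CH2:7][CH:5]1[NH:3]S(=O)(=O)c1cccc(c1)-c1[nH]c(sc1)=O`

A thiazolone ring, a benzene ring and a cyclohexane ring make up this molecule. The thiazolone joins the benzene directly through the ring carbon beside its ring nitrogen, and the benzene carries a sulfonyl group meta to that bond. The sulfonyl sulfur is bonded to N3, and N3 is bonded to C5 of the cyclohexane.

`[CH2:1]1[CH2:2][CH2:6][CH2:4][CH2:7][CH:5]1[NH:3]S(=O)(=O)c1cccc(c1)-c1[nH]c(sc1)=O`

The atoms in motion are C5-C1-C2-C6-C4-C7, the whole cyclohexane ring, and every bond of the drawing survives the step. The step is a cyclohexane ring leaving its chair. C1, C2, C6, C4 and C7 are methylene carbons, and C5 alone bears a substituent. N3 on C5 is equatorial in the starting chair. A chair lies at the start and a twist-boat at the end. The source of energies and structures is OrbMol v2, a neural network potential.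

The forecaster began from the parent ring, reading C1, C2, C6, C4 and C7 as unsubstituted methylenes and taking the profile of plain cyclohexane as the baseline. Leaving the chair, it reasoned, meant crossing a half-chair-like region where several carbon-carbon bonds are forced toward eclipsing and the ring angles open, and the twist-boat was held to stay well above the chair through leftover torsional strain and cross-ring contacts. The substituent was judged to change this only slightly: starting equatorial, N3 had no axial contacts to relieve, and in the twist-boat C5 could hold it outward in a roughly equatorial-like position. The pull of the nitrogen on the bonds at C5 was dismissed as a minor touch on the torsional terms, the arylsulfonyl group was expected to rotate clear of the ring, and the thiazolone-bearing aryl group was cast as a spectator. Weak contacts between the sulfonyl oxygens or the aromatic ring and the ring hydrogens were allowed to differ between the two forms and perhaps to trim the end energy by a little. No strong new attraction was foreseen, the hydrogen on N3 having no good acceptor on the ring. The forecast therefore stayed with values near the parent ring's for both the barrier and the end point.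

How high did the ring have to climb? The scale is gas-phase electronic energy, from the starting form, where nothing else is named. The search located a saddle point and gave an 11.6 kcal/mol barrier in electronic energy. The path started from one initial conformer. The guess for the barrier in electronic energy, 10.6 kcal/mol, lay 1.0 kcal/mol too low. Beyond the saddle point the path descends into the twist-boat. The step ends 6.3 kcal/mol above its start in electronic energy. The guess for the end minus the start in electronic energy, 5.9 kcal/mol, proved 0.4 kcal/mol too low. The same profile carries a return barrier of 5.3 kcal/mol in electronic energy. Thermal terms then give a barrier of 11.5 kcal/mol in free energy at 298 K, low modes after Grimme. The free energy of the step at 298 K comes to 5.8 kcal/mol. The potential was trained to match ωB97M-V in def2-TZVPD. At the saddle point the ring's puckering amplitude comes to 0.58 Å; it is 0.57 Å in the chair and 0.78 Å in the twist-boat. This is the first leg of a ring inversion; the way on to the other chair was not computed.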